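Two bonds have to be made in `COC(=O)[N-:4]/[N+:8](C)=[N:6]/C.FC(F)(F)[C:2]#[CH:7]>>COC(=O)[N:4]1[N:8](C)[N:6](C)[CH:7]=[C:2]1C(F)(F)F`: N6-C7 and N4-C2 form and close a ring of five atoms. Nothing breaks outright as drawn: N6-N8 drops to a single bond, and the triple bond C7-C2 drops to a double bond. Before any energy is trusted, it has to be clear what is being compared. One partner, `C/[N:6]=[N+:8](\C)[N-:4]C(=O)OC`, is common to both reactions. The other partner differs in one group on C2: the trifluoromethyl member starts from `[CH:7]#[C:2]C(F)(F)F`, the methylthio member from `[CH:7]#[C:2]SC`. The group therefore sits directly on a reacting atom, the carbon that receives N4, and right next to C7, the carbon that receives N6.

Three things are open. What does the swap do to the barrier? Does it touch one new bond, or both? And does it reach the end of the step as well?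

For the energies, energies are given in electronic energy at ωB97M-V/def2-TZVP//B3LYP-D3(BJ)/def2-SVP in the gas phase, unless something else is named, and a barrier is counted from the separated molecules. On the barrier itself, the answer from the calculation is this one number pair: going from the trifluoromethyl member to the methylthio member raises the barrier in electronic energy above the separated molecules at ωB97M-V/def2-TZVP//B3LYP-D3(BJ)/def2-SVP in the gas phase by 3.4 kcal/mol, from 10.8 kcal/mol to 14.2 kcal/mol.

A barrier names no bond, and each saddle point still has to be inspected. The bond to ask about at once is the one on the carbon that carries the changed group. N4-C2 at the transition state of the methylthio member, 2.51 Å, is longer than that bond at the transition state of the trifluoromethyl member, 2.23 Å. Bond order is the other measure, and the bond orders are of Wiberg's kind, in the IAO basis, at B3LYP-D3(BJ)/def2-SVP. By that measure, what has N4-C2 done? The share of its change in bond order that N4-C2 has made at the transition state of the trifluoromethyl member, 26%, is larger than that at the transition state of the methylthio member, 18%.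

Now the other new bond, the one that ends on the neighbouring carbon. What is its distance in each member? N6-C7 at the transition state of the methylthio member, 1.96 Å, is shorter than that bond at the transition state of the trifluoromethyl member, 2.07 Å. And its share of the change? The share of its change in bond order that N6-C7 has made at the transition state of the methylthio member, 39%, is larger than that at the transition state of the trifluoromethyl member, 33%.

Within a single member, can the two new bonds be ranked? For the methylthio member the calculation does rank them: N6-C7 is further along than N4-C2 at the transition state of the methylthio member. For the trifluoromethyl member, the distances are what can be given: N6-C7 at the transition state of the trifluoromethyl member, 2.07 Å, is shorter than N4-C2, 2.23 Å.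

Where on the path do these saddle points stand? In the calculation, the transition state is early in both members. And where does each step end? The reaction energy in electronic energy between the separate, relaxed molecules of the two sides at ωB97M-V/def2-TZVP//B3LYP-D3(BJ)/def2-SVP in the gas phase for the trifluoromethyl member, -66.4 kcal/mol, is lower than that for the methylthio member, -62.3 kcal/mol.

Does the N6-C7 distance at the transition state go along with the barrier here?

In this pair the lower barrier in electronic energy above the separated molecules at ωB97M-V/def2-TZVP//B3LYP-D3(BJ)/def2-SVP in the gas phase goes with the longer N6-C7 distance at the transition state.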